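A: Here is the step as drawn: `COc1ccc([S@:4](=[O:5])[S:3][CH3:8])cc1>>COc1ccc([S:4][OH:5])cc1.[S:3]=[CH2:8]`

B: Which groups sit on the reacting atoms?

A: S4 carries O5 as a double bond, S3, and a benzene ring with a methoxy group para to S4. S3 is bonded to S4 and to C8, a methyl carbon, and H8 is one of the three hydrogens on C8.

B: Which bonds must change to reach the right-hand side?

A: H8-O5 forms, H8-C8 breaks and S3-S4 breaks. C8-S3 rises to a double bond, and S4-O5 drops to a single bond.

A: As drawn, from left to right, this step is a syn elimination of a thiosulfinate over five centres, giving a thiocarbonyl compound and a sulfenic acid.

B: Where do the structures for the energies come from?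

A: The saddle point and the minima on both sides were optimised at B3LYP-D3(BJ)/def2-SVP. Every other level is a single point on those structures.

B: Then two things are open. How high is the saddle point, and how far does that number differ from level to level?

A: Start with the level of the optimisation. Unless something else is named, an energy here is an electronic energy at B3LYP-D3(BJ)/def2-SVP in the gas phase, and a barrier is counted from the reactant at its lowest located minimum. For this step the calculation finds a barrier in electronic energy above the reactant at its lowest located minimum at B3LYP-D3(BJ)/def2-SVP in the gas phase that comes to 18.6 kcal/mol.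

B: And the reaction energy?

A: For the two sides it shows a reaction energy in electronic energy between the separate, relaxed molecules of the two sides at B3LYP-D3(BJ)/def2-SVP in the gas phase that comes to 22.5 kcal/mol.

B: What happens with the dispersion term taken away?

A: That single point has a barrier in electronic energy above the reactant at its lowest located minimum at B3LYP/def2-SVP//B3LYP-D3(BJ)/def2-SVP in the gas phase that comes to 17.6 kcal/mol. Beside it stands a reaction energy in electronic energy between the separate, relaxed molecules of the two sides at B3LYP/def2-SVP//B3LYP-D3(BJ)/def2-SVP in the gas phase that comes to 15.5 kcal/mol. At B3LYP-D3(BJ)/def2-SVP, in electronic energy, the D3(BJ) dispersion term moves the barrier, counted from the reactant at its lowest located minimum, by 1.0 kcal/mol, which counts as about the same.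

B: Now the basis sets, with the dispersion term kept.

A: One single point yields a barrier in electronic energy above the reactant at its lowest located minimum at B3LYP-D3(BJ)/6-31G(d)//B3LYP-D3(BJ)/def2-SVP in the gas phase that comes to 23.2 kcal/mol. The two sides there give a reaction energy in electronic energy between the separate, relaxed molecules of the two sides at B3LYP-D3(BJ)/6-31G(d)//B3LYP-D3(BJ)/def2-SVP in the gas phase that comes to 25.7 kcal/mol. Set against B3LYP-D3(BJ)/def2-SVP, B3LYP-D3(BJ)/6-31G(d)//B3LYP-D3(BJ)/def2-SVP raises the barrier, counted from the reactant at its lowest located minimum, by 4.6 kcal/mol, both in electronic energy in the gas phase.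

B: And the other basis set?

A: Here the saddle point stands at a barrier in electronic energy above the reactant at its lowest located minimum at B3LYP-D3(BJ)/def2-TZVP//B3LYP-D3(BJ)/def2-SVP in the gas phase that comes to 26.8 kcal/mol. The two sides come out with a reaction energy in electronic energy between the separate, relaxed molecules of the two sides at B3LYP-D3(BJ)/def2-TZVP//B3LYP-D3(BJ)/def2-SVP in the gas phase that comes to 30.7 kcal/mol. Set against B3LYP-D3(BJ)/def2-SVP, B3LYP-D3(BJ)/def2-TZVP//B3LYP-D3(BJ)/def2-SVP raises the barrier, counted from the reactant at its lowest located minimum, by 8.2 kcal/mol, both in electronic energy in the gas phase.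

B: Two levels remain. What does the next one say?

A: It carries a barrier in electronic energy above the reactant at its lowest located minimum at M06-2X/6-31G(d)//B3LYP-D3(BJ)/def2-SVP in the gas phase that comes to 23.9 kcal/mol. For the two sides it has a reaction energy in electronic energy between the separate, relaxed molecules of the two sides at M06-2X/6-31G(d)//B3LYP-D3(BJ)/def2-SVP in the gas phase that comes to 20.6 kcal/mol. Set against B3LYP-D3(BJ)/def2-SVP, M06-2X/6-31G(d)//B3LYP-D3(BJ)/def2-SVP raises the barrier, counted from the reactant at its lowest located minimum, by 5.3 kcal/mol, both in electronic energy in the gas phase.

B: And the last?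

A: The last single point holds a barrier in electronic energy above the reactant at its lowest located minimum at ωB97X-D/def2-SVP//B3LYP-D3(BJ)/def2-SVP in the gas phase that comes to 22.0 kcal/mol. Its two sides show a reaction energy in electronic energy between the separate, relaxed molecules of the two sides at ωB97X-D/def2-SVP//B3LYP-D3(BJ)/def2-SVP in the gas phase that comes to 19.2 kcal/mol. Set against B3LYP-D3(BJ)/def2-SVP, ωB97X-D/def2-SVP//B3LYP-D3(BJ)/def2-SVP raises the barrier, counted from the reactant at its lowest located minimum, by 3.4 kcal/mol, both in electronic energy in the gas phase.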